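In `C/[CH:4]=[CH:7]/[CH:9]=[CH2:3].C1CC1[CH:2]=[O:6]>>C[C@H:4]1[CH:7]=[CH:9][CH2:3][C@@H:2](C2CC2)[O:6]1`, a methyl group sits on C4 at one end of the diene, the other end, C3, is a methylene carbon, and a cyclopropyl ring sits on the aldehyde carbon C2, which also carries one hydrogen. As drawn, from left to right, this step is a hetero-Diels-Alder reaction of a diene with a heterodienophile. On the left stand two molecules: penta-1,3-diene, with double bonds between C4 and C7 and between C9 and C3, the one at C4 drawn trans, and cyclopropanecarbaldehyde, with its oxygen O6 double-bonded to C2. On the right stands one molecule, a six-membered ring of five carbons and one oxygen. C3-C2 is a new bond, joining the methylene end of the diene to the aldehyde carbon. The other new bond, C4-O6, joins the methyl-bearing end to the aldehyde oxygen. C7-C4 drops to a single bond, as does C3-C9. C2-O6 drops to a single bond as well, and O6 is now an ether oxygen between C2 and C4. C9-C7 rises to a double bond, the one double bond of the ring. C4 and C2 are stereocentres in the product, each drawn with a defined configuration, and each carries the ring oxygen, one hydrogen and its substituent. The comparison is of electronic energies in the gas phase; one set of geometries, optimised at B3LYP-D3(BJ)/def2-SVP, serves both levels; each reaction energy is taken between the separate, relaxed molecules of the two sides. At B3LYP/def2-SVP this step's reaction energy is -17.3 kcal/mol; at B3LYP-D3(BJ)/def2-SVP it is -24.0 kcal/mol, a shift of -6.7 kcal/mol. For this class (648 counted steps), the same change of level shifts the reaction energy by -6.7 kcal/mol in the median, by -8.3 kcal/mol to -5.1 kcal/mol in eight of ten; this step is among those counted and lies inside that span. On a further step of the class, the reaction energy at B3LYP-D3(BJ)/def2-SVP is estimated as the one at B3LYP/def2-SVP less 6.7 kcal/mol, allowing 1.6 kcal/mol, as far as that span reaches from the median; it is the shift's spread that the margin measures: how near either level comes to the true value is another matter. Worked on this step, -17.3 kcal/mol less 6.7 kcal/mol makes -24.0 kcal/mol: the value at B3LYP-D3(BJ)/def2-SVP, to the tenth.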